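The step is drawn as `CCC/[CH:9]=[CH:3]/[CH2:4][N:8]=[N+:1]=[N-:6]>>CCC[C@@H:9]([CH:3]=[CH2:4])[N:6]=[N+:1]=[N-:8]`. On the left, C9 bears a propyl chain and one hydrogen, C3 bears one hydrogen, and the two are joined by a double bond. Next to C3 stands C4, a methylene carbon, and C4 bears the azide group through N8. The propyl chain is the one carbon substituent on the three-carbon allyl unit, and it sits on C9, at the other end of that unit from N8.

The step drawn here, read from left to right, is a [3,3]-sigmatropic shift of an allylic azide (Winstein rearrangement).

What does the azide group look like in the reactant? It is a chain of three nitrogens, N8, N1 and N6. N8 is bonded to C4, N1 stands in the middle with a formal positive charge, and N6 is the open end of the chain with a formal negative charge.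

Which bonds form and which break? One of each. N6-C9 forms: the open end of the azide group becomes bonded to the carbon that bears the propyl chain. N8-C4 breaks: the methylene carbon parts from its nitrogen. The two changes belong to the same step as drawn.

What becomes of the carbon chain? C4-C3 rises to a double bond and C3-C9 drops to a single bond. The alkene thus moves to the end of the chain, and C3 and C4 make up a vinyl group with a methylene end.

And the three nitrogens? N1-N6 and N8-N1 are each drawn as double bonds on both sides of the arrow, and N1 keeps its middle place and its formal positive charge. The two ends trade roles: N6 is bonded to carbon in the product, and N8 is the open end with the formal negative charge.

What is the product, then? It has the same atoms as the reactant and is again an allylic azide. The azide group now stands on C9, a secondary carbon that carries four different groups: a hydrogen, the propyl chain, the vinyl group and the azide group. The product is drawn as one configuration at this new stereocentre.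

How far a bond has come means the share that it has made of its change in Wiberg bond order between the path's two ends; energies are electronic, at B3LYP-D3(BJ)/def2-SVP, in the gas phase, counted from the minimum at the reactant end of the path. The barrier comes to 23.7 kcal/mol, the reaction energy to +0.2 kcal/mol. The saddle point has N6-C9 at 2.12 Å (bond order 0.34) and N8-C4 at 2.12 Å (bond order 0.35).

At the saddle point the two forming and breaking bonds have come 50% of their way on the mean; its class, 47 steps computed alike, has a median of 53%, with eight of ten from 50% to 54%: this step lies at the lower edge of that span, within a point of its end. These steps split at their median reaction energy, +3.7 kcal/mol: the less uphill half has its saddle points at a median of 50%, the other half at 54%: in this class the bonds have come less far at the saddle points of the less uphill steps; this step is of the less uphill half. Beside two other classes computed alike, from the most downhill on, each with its median reaction energy and the median of how far the bonds have come at its saddle points: a 1,3-dipolar cycloaddition of a nitrone to an alkyne, 229 steps: -43.2 kcal/mol, 31%; a loss of carbon dioxide from a beta-lactone ([2+2] cycloreversion to an alkene), 170 steps: -14.9 kcal/mol, 59%; this step's class, 47 steps: +3.7 kcal/mol, 53%.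

In 0 of every 100 steps of this step's class the bond that stands in N6-C9's place is further along at the saddle point than the one in N8-C4's, in 94 the other way round; in 6 the two are level or no call can be made; in this step N8-C4 is the further along. Eight of ten or more of the steps of this step's class keep within 3 points of its median; allow for as much on a next step of the class; less far the less uphill that next step is.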